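The forecaster could see the drawn structures, the list of bonds that change, and the method to be used. It could see no energy, no distance and no bond order from the calculation. The reaction is `C=[CH:5][CH:3](C)[CH:6](O)[O:9]N>>C/[CH:3]=[CH:6]/O.C=[CH:5][O:9]N`. The reactant `C=CC(C)C(O)ON` gives two products, `C/C=C/O` and `C=CON`.

Read off the drawing, C5 is the inner carbon of the vinyl group and is bonded to C3. C3 also carries a methyl group and is bonded to C6. C6 carries a hydroxyl group and O9, and O9 carries the amino group. Between reactant and products, C5-O9 forms, C3-C5 breaks and C6-O9 breaks. In the product C3 and C6 are drawn with a double bond. The four reacting atoms C3, C5, O9 and C6 make up a ring of four atoms at the transition state.

The forecaster reasoned that a carbon group handed from carbon to oxygen around four centres should be costly. It reasoned that no wider cyclic array of electrons would be available to ease the shift. The forecaster thought the hydroxyl group on C6 would help the oxygen leave, and it thought the help from the substituents would not change the overall cost by much. The forecaster argued that two sigma bonds would be given up against one sigma bond and one pi bond made, so it expected a high barrier. For the geometry, the forecaster pictured the new bond from C5 to O9 as partly made but long. It expected the bond from C6 to O9 to be stretched to roughly the same extent. The forecaster concluded that the bonding changes would be balanced, so that the transition state should be central.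

Now the picture at the saddle point. For the three bonds that form or break, the calculation gives 1.65 Å for C5-O9 and 1.68 Å for C3-C5 and 2.08 Å for C6-O9 at the transition state. A word on definitions comes next: the bond orders are of Wiberg's kind, in the IAO basis and the charges are IAO charges, at B3LYP-D3(BJ)/def2-SVP on the data set's geometries. On the new bond, C5-O9 has made 58% of its change in bond order at the transition state. On the two breaking bonds, C6-O9 has made 68% of its change in bond order, and C3-C5 has made 25% of its change in bond order. Over the set, the three forming and breaking bonds have made 50% of their change in bond order on average. The bond between C6 and C3 shows a bond order of 1.15 for C6-C3.

The next question is how high the saddle point lies. On conventions: energies are given in electronic energy at B3LYP-D3/TZVP in the gas phase, unless something else is named, and a barrier is counted from the reactant as the data set optimised it on its own. Bond orders and charges are ours, at B3LYP-D3(BJ)/def2-SVP on the geometries of the RGD1 data set; the energies are that set's own, at B3LYP-D3/TZVP; the set assigned the saddle point to this reaction with a trained classifier, and it reports no path followed from it at a DFT level. The calculation gives a 77.3 kcal/mol barrier in electronic energy at B3LYP-D3/TZVP in the gas phase (above the reactant as the data set optimised it on its own). For the two sides it gives a reaction energy in electronic energy at B3LYP-D3/TZVP in the gas phase (between the molecules of the two sides, each as the data set optimised it on its own) that comes to 26.4 kcal/mol. The way back has a reverse barrier in electronic energy at B3LYP-D3/TZVP in the gas phase (above the separate products, each as the data set optimised it on its own) that comes to 50.9 kcal/mol.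

That leaves the verdicts, item by item. On the position of the saddle point: the blind forecast that the transition state would be central holds: the saddle point is central. On the forming bond: the blind forecast of 2.05 Å for C5-O9 at the transition state was 0.40 Å too long. On the breaking bond to oxygen: the forecast of 1.95 Å for C6-O9 was 0.13 Å too short, which counts as a hit. On the height: the blind forecast of 52.0 kcal/mol for the barrier in electronic energy at B3LYP-D3/TZVP in the gas phase (above the reactant as the data set optimised it on its own) was 25.3 kcal/mol too low.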